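I start from the drawing: `N#C[c:1]1[cH:5][cH:8]o[cH:3]1.COC[C:7](C)=[S:6]>>COC[C@:7]1(C)[C@@H:8]2O[C@@H:3]([C:1](C#N)=[CH:5]2)[S:6]1`. The cyano group sits on C1, and C1 is bonded directly to C3, one of the reacting carbons of the furan ring. The other reacting carbon of that ring is C8, which carries only a hydrogen and has C5 between itself and C1. C3 and C8 are both bonded to the ring oxygen. In the partner, C7 carries a methyl group and a methoxymethyl group and is double-bonded to S6. Two bonds form: C8-C7 and C3-S6. C7-S6 drops to a single bond. C8-C5 and C1-C3 drop to single bonds, and C5-C1 rises to a double bond. The oxygen stays bonded to both C3 and C8. The step drawn here, read from left to right, is a hetero-Diels-Alder reaction of a diene with a thiocarbonyl compound.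

The saddle point and the minima on both sides were optimised at B3LYP-D3(BJ)/def2-SVP, and every other level here is a single point on those geometries. At that saddle point the reacting atoms form a ring of six atoms, and the shape is exo. What is open now? How high is the barrier on these geometries? How much does that number change when I swap the level? What is the energy of the whole step? Unless something else is named, an energy here is an electronic energy at B3LYP-D3(BJ)/def2-SVP in the gas phase and a barrier is counted from the separated molecules.

I take the levels one at a time, starting with the one that keeps the basis set. In electronic energy in the gas phase, the change from B3LYP-D3(BJ)/def2-SVP to B3LYP/def2-SVP//B3LYP-D3(BJ)/def2-SVP raises the barrier, counted from the separated molecules, by 10.1 kcal/mol. Then I go to the level with another functional and another basis set. In electronic energy in the gas phase, the change from B3LYP-D3(BJ)/def2-SVP to ωB97M-V/def2-TZVP//B3LYP-D3(BJ)/def2-SVP raises the barrier, counted from the separated molecules, by 4.6 kcal/mol. With both shifts in place, I turn to the barriers themselves, in the same order of levels, with the geometry's own level in front. The barrier in electronic energy above the separated molecules in the gas phase, always with the saddle point and the minima on both sides as optimised at B3LYP-D3(BJ)/def2-SVP, comes to 6.4 kcal/mol at B3LYP-D3(BJ)/def2-SVP, 16.5 kcal/mol at B3LYP/def2-SVP and 11.0 kcal/mol at ωB97M-V/def2-TZVP.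

Now the reaction energies. I want the two ends of the step, separated reactants against product. For the level of the geometries, the calculation gives a -11.7 kcal/mol reaction energy at B3LYP-D3(BJ)/def2-SVP in the gas phase, in electronic energy, between the separate, relaxed molecules of the two sides. Next comes a -1.7 kcal/mol reaction energy at B3LYP/def2-SVP//B3LYP-D3(BJ)/def2-SVP in the gas phase, in electronic energy, between the separate, relaxed molecules of the two sides. Then comes a -14.6 kcal/mol reaction energy at ωB97M-V/def2-TZVP//B3LYP-D3(BJ)/def2-SVP in the gas phase, in electronic energy, between the separate, relaxed molecules of the two sides.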